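The forecaster thought of the five-membered ring when it saw the structures. The step as drawn is `O=[c:3]1[o:9][c:1](-c2ccc(Cl)cc2)[n:5][n:2]1C1CC1>>O=[C:3]=[O:9].Clc1ccc([C:1]#[N+:5][N-:2]C2CC2)cc1`.

The step drawn here, read from left to right, is a loss of carbon dioxide from a 1,3,4-oxadiazol-2(3H)-one to a nitrile imine.

What can be read off the drawing? C1 bears the chlorophenyl group and N2 bears the cyclopropyl group. C1-O9 and N2-C3 break, and C3 leaves with O9 as carbon dioxide. C1, N5 and N2 stay behind as the nitrile imine.

How should the two ring bonds behave? The forecaster reasoned that both would go in the same step. It expected C1-O9 to stretch ahead of N2-C3. The forecaster argued that the aryl group on C1 and the developing carbon-nitrogen triple bond would stabilise the charge emerging on C1. The forecaster thought that N2-C3 would be strengthened as part of a carbamate-like linkage, with the N2 lone pair delocalised into the carbonyl. That bond should resist breaking until the carbon dioxide fragment was on its way to linearity. C1-O9 would then be the more stretched of the two at the transition state.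

What should the climb cost, and where should the transition state lie? The forecaster argued that ring conjugation would be lost and that two bonds would have to stretch together. It concluded that both costs would go into the barrier. The forecaster concluded that the transition state would be central.

How far do the ring bonds stretch? In the closed ring the calculation has C1-O9 at 1.36 Å at the reactant end of the path and N2-C3 at 1.37 Å. The saddle point is a true one, with a single imaginary frequency of 221i cm-1. The optimised structure then has C1-O9 at 2.47 Å at the transition state. The forecast of 2.05 Å for C1-O9 turned out 0.42 Å too short. The other ring bond comes to N2-C3 at 1.68 Å. The forecast of 1.75 Å for N2-C3 turned out 0.07 Å too long, which counts as a hit.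

How high is the climb? Energies enter here. Unless something else is named, an energy here is a free energy (harmonic, 1 M) at ωB97M-V/def2-TZVP on geometries from B3LYP-D3(BJ)/def2-SVP in the gas phase and a barrier is counted from the minimum at the reactant end of the path. The calculation gives a barrier that comes to 56.7 kcal/mol in free energy (harmonic, 1 M) above the minimum at the reactant end of the path at ωB97M-V/def2-TZVP//B3LYP-D3(BJ)/def2-SVP in the gas phase. The blind forecast of 38.0 kcal/mol for the barrier in free energy (harmonic, 1 M) above the minimum at the reactant end of the path at ωB97M-V/def2-TZVP//B3LYP-D3(BJ)/def2-SVP in the gas phase turned out 18.7 kcal/mol too low.

What does the whole step cost? Between its two ends stands a 40.0 kcal/mol reaction energy in free energy (harmonic, 1 M) between the minima at the two ends of the path at ωB97M-V/def2-TZVP//B3LYP-D3(BJ)/def2-SVP in the gas phase.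

How do the bonds stand at the saddle point? Charges are IAO charges and bond orders are Wiberg bond orders in the IAO basis, at B3LYP-D3(BJ)/def2-SVP. The two breaking bonds appear as C1-O9 with a bond order of 0.11 at the transition state and N2-C3 with a bond order of 0.60. The bonds inside the two fragments appear as C1-N5 with a bond order of 2.18, C3-O9 with a bond order of 1.59 and N5-N2 with a bond order of 1.27.

What happens to the charge on the departing atoms? O9 has -0.31 e on O9 at the reactant end of the path, set against -0.53 e on O9 at the transition state. C3 has 0.53 e on C3 at the reactant end of the path, set against 0.58 e on C3 at the transition state.

Where on the path does the transition state lie? Of the stretching of the two breaking bonds in the imaginary mode, C1-O9 makes up 70%. C1-O9 has made 90% of its change in bond order at the transition state, and N2-C3 has made 49% of its change in bond order. The two breaking bonds have made 69% of their change in bond order on average. The blind forecast that the transition state would be central does not hold: the transition state is late.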